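Here is the reaction in front of you today: `C[C:6](=[CH2:5])[CH-:2][N+:3]#[C:9]c1ccc([N+](=O)[O-])cc1>>C[C:6]1=[CH:2][N:3]=[C:9](c2ccc([N+](=O)[O-])cc2)[CH2:5]1`. Start with what sits at the reacting atoms. C9 carries a phenyl ring with a nitro group in the para position, and a triple bond joins it to N3. N3 bears a formal positive charge. Its other neighbour, C2, bears a formal negative charge and one hydrogen. C2 is attached to C6, which carries a methyl group and is joined by a double bond to C5, a methylene end. The step drawn here, read from left to right, is a 1,5-electrocyclisation of a C-vinyl nitrile ylide.

Which atoms have to meet? Look at the two ends of the chain and count along it: C5, C6, C2, N3, C9. That makes five atoms, so joining the ends closes a five-membered ring. Which bond is new? C9-C5 forms. And what becomes of the bonds along the chain? C6-C5 drops to a single bond. C2-C6 rises to a double bond. C9-N3, a triple bond in the reactant, is a double bond in the product. What else is new in the product? The formal charges on C2 and N3 are gone, and C5 is now the ring's methylene, between C6 and C9.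

On geometries from B3LYP-D3(BJ)/def2-SVP throughout: electronic energies in the gas phase, with barriers from the reactant at its lowest located minimum. Between B3LYP-D3(BJ)/def2-SVP and ωB97M-V/def2-TZVP this step's barrier moves by -3.3 kcal/mol: from 13.0 kcal/mol to 9.7 kcal/mol. Its class, 145 steps computed alike, has a median of -2.7 kcal/mol for that change, with eight of ten from -3.6 kcal/mol to -2.0 kcal/mol: this step lies inside that span. Take what B3LYP-D3(BJ)/def2-SVP gives for the barrier of a next step computed alike, add the class's median, and the result estimates the ωB97M-V/def2-TZVP barrier within an allowance of 0.9 kcal/mol: in the class itself that held for eight of ten or more of the steps. Taken as it is, this step's barrier at B3LYP-D3(BJ)/def2-SVP misses the one at ωB97M-V/def2-TZVP by 3.3 kcal/mol; the sum with the median, 10.3 kcal/mol, is 0.6 kcal/mol off, within the allowance. This step is itself among the 145 steps counted.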